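The question is how high the barrier of `C[S@@:8](=[O:4])[C:7](C)(C)[CH2:9]C#N>>C[S:8][OH:4].C[C:7](C)=[CH:9]C#N` stands, and from where and at which level it is counted. On the left, S8 carries a methyl group and the oxygen O4, and it is bonded to C7. C7 carries two methyl groups. Its neighbour C9 carries the cyano group and the hydrogen H9. Reading the two sides, H9-O4 forms, H9-C9 and C7-S8 break, S8-O4 drops to a single bond, and C9-C7 rises to a double bond.

The step drawn here, read from left to right, is a sulfoxide syn elimination.

The forecaster reasoned that the cyano group on C9 should acidify H9 and ease its transfer to O4. It reasoned that the two methyl groups on C7 should weaken C7-S8 and stabilise the forming double bond. The forecaster concluded that the barrier should lie below that of a plain alkyl sulfoxide. For the reaction energy, the forecaster reasoned that splitting one molecule into two would cost bond energy. It expected the conjugated, well substituted alkene to pull that cost down. The forecaster reasoned that the new oxygen-hydrogen bond and the new carbon-carbon pi bond would repay the two lost bonds only in part. It concluded that the step should still end uphill.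

The setting, unless another is named: electronic energy, ωB97M-V/def2-TZVP//B3LYP-D3(BJ)/def2-SVP, the gas phase, with a barrier measured from the reactant at its lowest located minimum. The calculation finds a barrier of 27.4 kcal/mol at ωB97M-V/def2-TZVP//B3LYP-D3(BJ)/def2-SVP in the gas phase, in electronic energy, above the reactant at its lowest located minimum. The blind forecast of 24.0 kcal/mol for the barrier in electronic energy above the reactant at its lowest located minimum at ωB97M-V/def2-TZVP//B3LYP-D3(BJ)/def2-SVP in the gas phase turned out 3.4 kcal/mol too low. The path's own starting point yields a barrier of 27.4 kcal/mol at ωB97M-V/def2-TZVP//B3LYP-D3(BJ)/def2-SVP in the gas phase, in electronic energy, above the minimum at the reactant end of the path.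

Level after level on the same structures (the saddle point and the minima on both sides, from B3LYP-D3(BJ)/def2-SVP), the barrier in electronic energy above the reactant at its lowest located minimum in the gas phase reads 17.1 kcal/mol at B3LYP-D3(BJ)/def2-SVP, 21.1 kcal/mol at B3LYP-D3(BJ)/6-31G(d), 21.8 kcal/mol at M06-2X/6-311+G(d,p) and 27.4 kcal/mol at ωB97M-V/def2-TZVP. The shift between levels is a number of its own: going from B3LYP-D3(BJ)/def2-SVP to B3LYP-D3(BJ)/6-31G(d)//B3LYP-D3(BJ)/def2-SVP, in electronic energy in the gas phase, raises the barrier, counted from the reactant at its lowest located minimum, by 4.0 kcal/mol. In the same way, going from B3LYP-D3(BJ)/def2-SVP to M06-2X/6-311+G(d,p)//B3LYP-D3(BJ)/def2-SVP, in electronic energy in the gas phase, raises the barrier, counted from the reactant at its lowest located minimum, by 4.7 kcal/mol.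

The step has an 8.3 kcal/mol reaction energy at ωB97M-V/def2-TZVP//B3LYP-D3(BJ)/def2-SVP in the gas phase, in electronic energy, between the minima at the two ends of the path. The same path shows a -1.8 kcal/mol reaction energy at B3LYP-D3(BJ)/def2-SVP in the gas phase, in electronic energy, between the minima at the two ends of the path. The two sides show a 14.0 kcal/mol reaction energy at ωB97M-V/def2-TZVP//B3LYP-D3(BJ)/def2-SVP in the gas phase, in electronic energy, between the separate, relaxed molecules of the two sides. The blind forecast of 6.0 kcal/mol for the reaction energy in electronic energy between the separate, relaxed molecules of the two sides at ωB97M-V/def2-TZVP//B3LYP-D3(BJ)/def2-SVP in the gas phase turned out 8.0 kcal/mol too low.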